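Two bonds have to be made in `COC[N:5]=[N+:9]=[N-:1].CO/[CH:2]=[CH:8]/C>>COC[N:5]1[N:9]=[N:1][C@H:2](OC)[C@H:8]1C`: N5-C8 and N1-C2. No bond breaks outright: C8-C2 drops to a single bond, and N5-N9 drops to a single bond as well. The step drawn here, read from left to right, is a 1,3-dipolar cycloaddition of an azide to an alkene. The azide carries a methoxymethyl group on N5, and the alkene carries a methoxy group on C2 and a methyl group on C8. N1 ends up on the carbon with the methoxy group, N5 on the carbon with the methyl group, and the product holds a ring of five atoms: N5, N9, N1, C2 and C8.

The saddle point and the minima on both sides were optimised at B3LYP-D3(BJ)/def2-SVP, and at the saddle point the reacting atoms form a ring of five atoms. Every other level below is a single point on those structures. How high is the barrier at each level, how much energy separates the two sides, and how far do the numbers differ from level to level? The setting, unless another is named: electronic energy, B3LYP-D3(BJ)/def2-SVP, the gas phase, with a barrier measured from the separated molecules. For the geometry's own level the calculation arrives at a barrier that comes to 15.2 kcal/mol above the separated molecules, in electronic energy at B3LYP-D3(BJ)/def2-SVP in the gas phase. The step as a whole comes with a reaction energy that comes to -29.9 kcal/mol between the separate, relaxed molecules of the two sides, in electronic energy at B3LYP-D3(BJ)/def2-SVP in the gas phase.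

Which numbers come from PBE0-D3(BJ)/def2-SVP? This single point yields a barrier that comes to 15.6 kcal/mol above the separated molecules, in electronic energy at PBE0-D3(BJ)/def2-SVP//B3LYP-D3(BJ)/def2-SVP in the gas phase. For the two sides it returns a reaction energy that comes to -37.1 kcal/mol between the separate, relaxed molecules of the two sides, in electronic energy at PBE0-D3(BJ)/def2-SVP//B3LYP-D3(BJ)/def2-SVP in the gas phase. With B3LYP-D3(BJ)/def2-SVP as the reference, PBE0-D3(BJ)/def2-SVP//B3LYP-D3(BJ)/def2-SVP moves the barrier, counted from the separated molecules, by no more than 0.4 kcal/mol, in electronic energy in the gas phase: the two values count as about the same.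

The next level is M06-2X/6-311+G(d,p). Its single point brings a barrier that comes to 21.0 kcal/mol above the separated molecules, in electronic energy at M06-2X/6-311+G(d,p)//B3LYP-D3(BJ)/def2-SVP in the gas phase. The two sides now stand at a reaction energy that comes to -33.6 kcal/mol between the separate, relaxed molecules of the two sides, in electronic energy at M06-2X/6-311+G(d,p)//B3LYP-D3(BJ)/def2-SVP in the gas phase. With B3LYP-D3(BJ)/def2-SVP as the reference, M06-2X/6-311+G(d,p)//B3LYP-D3(BJ)/def2-SVP gives a barrier, counted from the separated molecules, that is 5.8 kcal/mol higher, in electronic energy in the gas phase.

There remains ωB97X-D/def2-TZVP. On the same structures it yields a barrier that comes to 24.3 kcal/mol above the separated molecules, in electronic energy at ωB97X-D/def2-TZVP//B3LYP-D3(BJ)/def2-SVP in the gas phase. For the two sides it returns a reaction energy that comes to -29.7 kcal/mol between the separate, relaxed molecules of the two sides, in electronic energy at ωB97X-D/def2-TZVP//B3LYP-D3(BJ)/def2-SVP in the gas phase. With B3LYP-D3(BJ)/def2-SVP as the reference, ωB97X-D/def2-TZVP//B3LYP-D3(BJ)/def2-SVP gives a barrier, counted from the separated molecules, that is 9.1 kcal/mol higher, in electronic energy in the gas phase.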